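`[BH3-:6][NH3+:8].C[Si](C)(C)C[N:3]=[CH2:9]`

The bonds that have to be made are H8-N3 and H6-C9, and those that have to be broken are H8-N8 and B6-H6, in the reaction `[BH3-:6][NH3+:8].C[Si](C)(C)C[N:3]=[CH2:9]>>[BH2:6][NH2:8].C[Si](C)(C)C[NH:3][CH3:9]`. As drawn, from left to right, this step is a transfer of two hydrogens from an amine borane to an imine. In the amine borane `[BH3-:6][NH3+:8]`, boron B6 bears three hydrogens, H6 among them, and a formal negative charge; nitrogen N8 bears three hydrogens, H8 among them, and a formal positive charge. The imine `[CH2:9]=[N:3]C[Si](C)(C)C` has a double bond between C9 and N3; C9 is a methylene end, and N3 carries a trimethylsilylmethyl group. The product `[CH3:9][NH:3]C[Si](C)(C)C` is a secondary amine: N3 bears the former H8, C9 bears the former H6 as part of a methyl group, and C9-N3 drops to a single bond. In `[BH2:6][NH2:8]`, B6 and N8 each bear two hydrogens and no formal charge. One level throughout, B3LYP-D3(BJ)/def2-SVP, gas phase, geometries and harmonic frequencies included; in this class two molecules meet at the saddle point; each barrier is taken from the separated molecules. A barrier with zero-point energy is the electronic barrier plus the change in the energy that vibrations retain at absolute zero. In electronic energy the barrier is 5.1 kcal/mol, with zero-point energy 3.7 kcal/mol: this step's correction comes to -1.4 kcal/mol. In the 78 steps counted for this class the median correction is -1.3 kcal/mol, four in five from -1.9 kcal/mol to -0.8 kcal/mol; this step's correction lies inside that range. An estimate for a further step of the class: its electronic barrier with 1.3 kcal/mol taken off, give or take 0.6 kcal/mol; at least four counted steps in five bear that out. The rule's answer for this step is 3.8 kcal/mol, the calculated barrier 3.7 kcal/mol; they part by 0.1 kcal/mol: inside the margin. With the geometries unchanged, a better level, ωB97M-V/def2-TZVP, gives this step an electronic barrier of 13.0 kcal/mol.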